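`O=[c:8]1[o:9][c:7](-c2ccc(Cl)cc2)[n:1][s:5]1>>O=[C:8]=[O:9].Clc1ccc([C:7]#[N+:1][S-:5])cc1`

`CC[c:7]1[n:1][s:5][c:8](=O)[o:9]1>>CC[C:7]#[N+:1][S-:5].O=[C:8]=[O:9]`

As drawn, from left to right, either reaction is a loss of carbon dioxide from a 1,3,4-oxathiazol-2-one to a nitrile sulfide.

The single change between the two structures is the group on C7: the 4-chlorophenyl member carries a 4-chlorophenyl group there, a benzene ring with chlorine opposite the point of attachment, and the ethyl member carries an ethyl group, a chain of two carbons. Every other atom of the two reactants is the same. Each reactant is a five-membered heterocycle holding sulfur, nitrogen, oxygen and two carbons. Around the ring the atoms run S5, N1, C7, O9, C8 and back to S5, and C8 also bears an exocyclic oxygen through a double bond. In both reactions two ring bonds break, C7-O9 and S5-C8, and no bond forms between atoms that were apart. C8-O9 rises to a double bond, and C8 leaves the ring with O9 and its exocyclic oxygen as carbon dioxide. C7-N1 is drawn as a triple bond in the other product, the nitrile sulfide, a chain of C7, N1 and S5 with a formal positive charge on N1 and a formal negative charge on S5. The varied group sits directly on C7, an atom that loses a bond, and it stays on C7 in the nitrile sulfide.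

Gaps of 1.0 kcal/mol or less are left uncalled; electronic energy and the gas phase apply to every barrier here; each structure is the one optimised at B3LYP-D3(BJ)/def2-SVP, whatever the level of its energy; for either member a barrier is the height above the reactant at its lowest located minimum. For the 4-chlorophenyl member the barrier at M06-2X/def2-TZVP is 40.9 kcal/mol, for the ethyl member it is 38.0 kcal/mol, a gap of 2.9 kcal/mol with the ethyl member as the lower. At ωB97M-V/def2-TZVP one finds a barrier of 42.0 kcal/mol for the 4-chlorophenyl member and of 39.0 kcal/mol for the ethyl member; the gap is 3.0 kcal/mol, and the lower barrier is the ethyl member's. From M06-2X/def2-TZVP to ωB97M-V/def2-TZVP the 4-chlorophenyl member's barrier moves by +1.1 kcal/mol and the ethyl member's by +1.0 kcal/mol; taken as the ethyl member's barrier less the 4-chlorophenyl member's, the gap is -2.9 kcal/mol at M06-2X/def2-TZVP and -3.0 kcal/mol at ωB97M-V/def2-TZVP, a move of 0.1 kcal/mol. With 189 pairs of 157 reactions of this class counted, a barrier's move has a median size of 1.1 kcal/mol, a gap's move one of 0.1 kcal/mol, and eight of ten gaps move by no more than 0.3 kcal/mol; among the 97 pairs with a called gap at M06-2X/def2-TZVP the order is the same at ωB97M-V/def2-TZVP for 96, the other way round for none and too close to call for 1; this pair is among those counted. If a further pair of this class is in question, the gap at M06-2X/def2-TZVP stands for the gap at ωB97M-V/def2-TZVP, give or take 0.3 kcal/mol in eight cases of ten; a single barrier is another matter: its median move, 1.1 kcal/mol, is at least twice the gap's, 0.1 kcal/mol; the 0.3 kcal/mol comes from the spread of the gaps' moves and says nothing of the error of either level. For this pair the gap's move is 0.1 kcal/mol: within the 0.3 kcal/mol that covers eight cases of ten; the pair's order holds: the ethyl member has the lower barrier at M06-2X/def2-TZVP and at ωB97M-V/def2-TZVP.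

How often such an estimate holds was counted on some computed cases of the class; for further cases it may hold less often.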